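Four paths close one five-membered ring from the same two molecules: which of them has the smallest barrier?

The two molecules are `C/[CH:3]=[N+:4](/C)[O-:7]` and `C[C:5](C(F)(F)F)=[CH2:8]`. In the first, C3 carries a methyl group and is double-bonded to N4. N4 has a positive formal charge and holds a methyl group and O7, which has a negative formal charge. In the second, C5 bears a methyl group and a trifluoromethyl group and is double-bonded to the methylene end C8.

Which atoms join which? The dipole offers two ends, C3 and O7, and the alkene offers two carbons, C5 and C8, and there are two ways to pair them. In the substituted carbon at carbon paths, drawn here in the endo form as `C/[CH:3]=[N+:4](/C)[O-:7].C[C:5](C(F)(F)F)=[CH2:8]>>C[C@H:3]1[N:4](C)[O:7][CH2:8][C@@:5]1(C)C(F)(F)F`, C3-C5 and O7-C8 form. Endo and exo go by the alkene's methyl group here, and not by its trifluoromethyl group. In the substituted carbon at oxygen paths, drawn here in the exo form as `C/[CH:3]=[N+:4](/C)[O-:7].C[C:5](C(F)(F)F)=[CH2:8]>>C[C@H:3]1[N:4](C)[O:7][C@:5](C)(C(F)(F)F)[CH2:8]1`, C3-C8 and O7-C5 form. Either way, C3-N4 drops to a single bond and C5-C8 drops to a single bond.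

What separates two paths that make the same bonds? Only the name, endo or exo, and the product drawn at the end. The substituted carbon at carbon pair ends in `C[C@H]1N(C)OC[C@@]1(C)C(F)(F)F` (endo) and `C[C@H]1N(C)OC[C@]1(C)C(F)(F)F` (exo). The substituted carbon at oxygen pair ends in `C[C@@H]1C[C@](C)(C(F)(F)F)ON1C` (endo) and `C[C@@H]1C[C@@](C)(C(F)(F)F)ON1C` (exo). In all four transition states the reacting atoms form a ring of five atoms.

How far have the new bonds come when each path reaches its transition state? Here by bond order is meant the Wiberg bond order in the IAO basis, by charge the IAO charge, at B3LYP-D3(BJ)/def2-SVP. For the pair that joins C5 to oxygen, the two forming bonds have made 38% of their change in bond order on average at the transition state of the exo substituted carbon at oxygen path, and the two forming bonds have made 38% of their change in bond order on average at the transition state of the endo substituted carbon at oxygen path. For the other pair, the two forming bonds have made 41% of their change in bond order on average at the transition state of the exo substituted carbon at carbon path, and the two forming bonds have made 41% of their change in bond order on average at the transition state of the endo substituted carbon at carbon path.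

How evenly do the two bonds grow? The optimised structures come to a synchronicity of 0.86 at the transition state of the exo substituted carbon at oxygen path and a synchronicity of 0.89 at the transition state of the endo substituted carbon at oxygen path. Beside these stand a synchronicity of 0.91 at the transition state of the exo substituted carbon at carbon path and a synchronicity of 0.94 at the transition state of the endo substituted carbon at carbon path.

How high is each barrier? Energies are given in electronic energy at ωB97M-V/def2-TZVP//B3LYP-D3(BJ)/def2-SVP in the gas phase and a barrier is counted from the separated molecules, unless something else is named. The calculation places the four paths in rising order of the barrier in electronic energy above the separated molecules at ωB97M-V/def2-TZVP//B3LYP-D3(BJ)/def2-SVP in the gas phase: the exo substituted carbon at oxygen path, 13.2 kcal/mol; the endo substituted carbon at oxygen path, 14.6 kcal/mol, and the exo substituted carbon at carbon path, 15.5 kcal/mol, about the same; the endo substituted carbon at carbon path, 17.4 kcal/mol.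

What is the verdict within each fork? For the two paths that close O7-C5, the exo substituted carbon at oxygen path is favoured over the endo substituted carbon at oxygen path, of the paths computed, and the barrier in electronic energy above the separated molecules at ωB97M-V/def2-TZVP//B3LYP-D3(BJ)/def2-SVP in the gas phase of the endo substituted carbon at oxygen path lies 1.4 kcal/mol above that of the exo substituted carbon at oxygen path. Across the regiochemical fork, the barrier in electronic energy above the separated molecules at ωB97M-V/def2-TZVP//B3LYP-D3(BJ)/def2-SVP in the gas phase of the exo substituted carbon at carbon path lies 2.3 kcal/mol above that of the exo substituted carbon at oxygen path. The remaining gap is this: the barrier in electronic energy above the separated molecules at ωB97M-V/def2-TZVP//B3LYP-D3(BJ)/def2-SVP in the gas phase of the endo substituted carbon at carbon path lies 4.2 kcal/mol above that of the exo substituted carbon at oxygen path.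

Where on the path do the saddle points stand? The transition state of the exo substituted carbon at oxygen path is early, and the transition state of the endo substituted carbon at oxygen path is early. In the other pair, the transition state of the exo substituted carbon at carbon path is central, and the transition state of the endo substituted carbon at carbon path is central.

And how is charge spread over the alkene carbons? One saddle point carries a charge of -0.32 e on C8 at the transition state of the exo substituted carbon at oxygen path and a charge of 0.01 e on C5. Its counterpart across the fork carries a charge of -0.19 e on C8 at the transition state of the exo substituted carbon at carbon path and a charge of -0.11 e on C5. The oxygen end of the dipole shows a charge of -0.43 e on O7 at the transition state of the exo substituted carbon at oxygen path, beside a charge of -0.41 e on O7 at the transition state of the exo substituted carbon at carbon path.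

Now the products. The four reactions arrange themselves in rising order of the reaction energy in electronic energy between the separate, relaxed molecules of the two sides at ωB97M-V/def2-TZVP//B3LYP-D3(BJ)/def2-SVP in the gas phase: the endo substituted carbon at oxygen path, -35.3 kcal/mol; the exo substituted carbon at oxygen path, -32.9 kcal/mol; the exo substituted carbon at carbon path, -30.0 kcal/mol, and the endo substituted carbon at carbon path, -29.2 kcal/mol, about the same.

Does the reaction energy go along with the barrier here?

Among the four paths, in three of the four pairs that differ in both, the lower barrier in electronic energy above the separated molecules at ωB97M-V/def2-TZVP//B3LYP-D3(BJ)/def2-SVP in the gas phase goes with the lower reaction energy between the separate, relaxed molecules of the two sides, in the other one with the higher; in one further pair the barrier differs though the reaction energy does not.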